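Study notes, structures before anything else: `CS[CH:3]=[C:7]=O.C1CO[CH:6]=[CH:5]C1>>CS[C@@H:3]1[C:7](=O)[C@H:6]2OCCC[C@@H:5]12`. As drawn, from left to right, this step is a [2+2] cycloaddition of a ketene with an alkene to a cyclobutanone.

On the ketene `CS[CH:3]=[C:7]=O`, C3 carries a methylsulfanyl group and one hydrogen, which puts sulfur directly on a reacting atom. C3 is doubly bonded to C7, and C7 is doubly bonded to the ketene oxygen and carries nothing else. The partner `[CH:5]1=[CH:6]OCCC1` is a dihydropyran: a six-membered ring with one oxygen and three methylene groups. Its double bond lies between C5 and C6. C6 carries the ring oxygen and one hydrogen; C5 carries one hydrogen and a ring methylene group. Neither alkene carbon has a substituent outside the ring. The other two methylene groups and the methyl group on sulfur hold no reacting atom.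

Two bonds form. C3-C5 joins the sulfur-bearing ketene carbon to the alkene carbon with the ring methylene neighbour. C7-C6 joins the central ketene carbon to the alkene carbon with the ring oxygen neighbour. C3-C7 drops to a single bond, and C6-C5 drops to a single bond. The carbon-oxygen double bond at C7 stays as drawn.

The product `CS[C@@H:3]1[C:7](=O)[C@H:6]2OCCC[C@H:5]21` has a new four-membered ring of C3, C7, C6 and C5, fused to the six-membered ring through the shared atoms C5 and C6. C7 is now a ring ketone carbon, C3 bears sulfur and hydrogen in that ring, and C6 bears the ring oxygen. The drawing gives C3, C5 and C6 each a defined configuration.

Both barriers count from the separated molecules, at B3LYP-D3(BJ)/def2-SVP in the gas phase, with geometries and harmonic frequencies of that level; in this class two molecules meet at the saddle point. Vibrations keep half a quantum each even at absolute zero: the zero-point energy; its change on the way to the saddle point goes into the barrier. This reaction's barrier: 19.7 kcal/mol in electronic energy, 20.8 kcal/mol with zero-point energy; the correction is +1.1 kcal/mol. 86 reactions of the class are counted: their median correction is +1.4 kcal/mol, and four of five run from +0.9 kcal/mol to +1.9 kcal/mol. Adding 1.4 kcal/mol to the electronic barrier of each of these reactions gave the one with zero-point energy to within 0.5 kcal/mol in at least four cases in five: the margin to keep. For this reaction the sum is 21.1 kcal/mol, the computed barrier 20.8 kcal/mol: a gap of 0.3 kcal/mol, inside the margin. On the same geometries the more reliable ωB97M-V/def2-TZVP gives this step an electronic barrier of 27.4 kcal/mol.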